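Student: I have this step drawn, `n1cc2c(c(c(nc2n1CCC[C:7]#[CH:9])C)C(OCC1CC1)=O)N.[N:4](Cc1ccc(F)cc1)=[N+:2]=[N-:6]>>Cc1nc2c(cnn2CCC[c:7]2[cH:9][n:6][n:2][n:4]2Cc2ccc(cc2)F)c(c1C(OCC1CC1)=O)N`, so what does its transition state look like?

Tutor: How close have C9 and N6, and C7 and N4, come to each other at the transition state? Let us read the drawing carefully, then take that question up.

The reaction is a cycloaddition of an azide to a terminal alkyne that gives the 1,5-triazole.

In the substrate, C7 and C9 are joined by a triple bond. C9 is the terminal carbon and carries a hydrogen, while C7 carries a chain of three methylene groups. In the fluorobenzyl azide, the atoms N4, N2 and N6 form the azide chain. N4 bears the benzylic methylene group, N2 has the formal positive charge, and N6 has the formal negative one. Two bonds form, C9-N6 and C7-N4. The product holds a new five-membered ring, the triazole. The origin of both energies and geometries is a neural network potential named OrbMol v2. The potential imitates ωB97M-V with def2-TZVPD. Geometries and energies both include a correction from a small network taught on similar steps at the potential's target DFT level.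

With a hydrogen on C9 and a chain on C7, do the two forming bonds look alike at the saddle point? Look at the distances: C9-N6 at the saddle, 2.11 Å, is shorter than C7-N4, 2.19 Å. For scale, the computation gives C9-N6 at 1.36 Å at the path's end and C7-N4 at 1.36 Å at the path's product end.

How much bonding is present in each contact? A word on terms: GFN2-xTB yielded charges and Wiberg bond orders. The saddle point has a C9-N6 bond order of 0.29 at the saddle point and a C7-N4 bond order of 0.22.

What about the bonds drawn as multiple bonds in the reactants? The alkyne unit shows a C9-C7 bond order of 2.59 at the transition state. Within the azide chain we find an N4-N2 bond order of 1.49 and an N2-N6 bond order of 2.02.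

Which partner gives electrons? Here the substrate has given up electron density at the saddle point, and the fluorobenzyl azide has taken up electron density at the saddle point.

Now for the energies. Please note that values are gas-phase electronic energy, counted from the partners' complex.

How high does the step stand? The calculation finds a 24.3 kcal/mol barrier. The start is one located arrangement of the partners, in one conformer, which need not be the lowest.

And where does the step finish? For the step as a whole, the figure is a reaction energy that comes to -70.7 kcal/mol, from the first minimum to the last.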